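One pair of starting structures feeds all four paths: the diene `CO[C:4]1=[CH:9]C[CH:1]=[CH:5]1` and butanal `CCC[CH:8]=[O:2]`. The methoxy group stands on C4, which carries a double bond to C9. C5 carries the other double bond, to C1, and a methylene group links C9 and C1 in a ring of five carbons. The carbonyl of butanal joins C8 and O2, and the propyl group stands on C8.

Two bonds form on every path, one from C8 and one from O2, and they go to the two ends of the diene, C9 and C1. The fork lies in which end meets which. In the meta orientation, here the endo meta path `CO[C:4]1=[CH:9]C[CH:1]=[CH:5]1.CCC[CH:8]=[O:2]>>CCC[C@@H:8]1[C@H:9]2C[C@H:1]([CH:5]=[C:4]2OC)[O:2]1`, C9-C8 and C1-O2 form. In the para orientation, here the exo para path `CO[C:4]1=[CH:9]C[CH:1]=[CH:5]1.CCC[CH:8]=[O:2]>>CCC[C@@H:8]1[C@@H:1]2C[C@@H:9]([C:4](OC)=[CH:5]2)[O:2]1`, C1-C8 and C9-O2 form. C9 is the direct neighbour of the methoxy-bearing C4. The meta paths thus bond C8 to that neighbour, and the para paths bond O2 to it. Each orientation comes in two shapes, endo and exo, with propyl as the reference group, which gives four paths: endo meta, exo meta, exo para and endo para.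

The remaining changes are shared. C8-O2 drops to a single bond, C9-C4 and C5-C1 drop to single bonds, and C4-C5 rises to a double bond. A drawn product such as `CCC[C@H:8]1[O:2][C@H:1]2[CH:5]=[C:4](OC)[C@@H:9]1C2` has C9 and C1 as the atoms shared by its rings, joined by three links: the methylene group, the C4-C5 unit and the C8-O2 unit. At the transition state the reacting atoms form a ring of six atoms on each path. Three things stay open. How far has each new bond come at that point? How high is each barrier? What goes with the differences between the barriers?

Take the new bonds. Charges are IAO charges and bond orders are Wiberg bond orders in the IAO basis, at B3LYP-D3(BJ)/def2-SVP. One meta saddle point shows 1.94 Å for C9-C8 and 2.17 Å for C1-O2 at the transition state of the endo meta path, and C9-C8 is further along than C1-O2 at the transition state of the endo meta path. Its exo counterpart has 1.92 Å for C9-C8 and 2.21 Å for C1-O2 at the transition state of the exo meta path; here too, at the transition state of the exo meta path, C9-C8 is further along than C1-O2. The para orientation swaps the partners of C1 and C9. One para saddle point has 1.91 Å for C1-C8 and 2.12 Å for C9-O2 at the transition state of the exo para path, and C1-C8 is further along than C9-O2 at the transition state of the exo para path. Its endo counterpart has 1.92 Å for C1-C8 and 2.11 Å for C9-O2 at the transition state of the endo para path, and at the transition state of the endo para path, C9-O2 is less advanced than C1-C8. The transition state is central in all four paths.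

How high does each path reach from the shared start? The setting, unless another is named: electronic energy, ωB97M-V/def2-TZVP//B3LYP-D3(BJ)/def2-SVP, the gas phase, with a barrier measured from the separated molecules. In the calculation, in rising order of the barrier in electronic energy above the separated molecules at ωB97M-V/def2-TZVP//B3LYP-D3(BJ)/def2-SVP in the gas phase: the endo meta path, 18.3 kcal/mol; the exo meta path, 19.8 kcal/mol; the endo para path, 24.7 kcal/mol; the exo para path, 26.2 kcal/mol.

What separates the two shapes of the meta orientation? The calculation finds that the barrier in electronic energy above the separated molecules at ωB97M-V/def2-TZVP//B3LYP-D3(BJ)/def2-SVP in the gas phase of the exo meta path lies 1.5 kcal/mol above that of the endo meta path, and the endo meta path is favoured over the exo meta path, of the paths computed.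

How do the para paths stand against that same reference? By the calculation, the barrier in electronic energy above the separated molecules at ωB97M-V/def2-TZVP//B3LYP-D3(BJ)/def2-SVP in the gas phase of the endo para path lies 6.4 kcal/mol above that of the endo meta path. Likewise, the barrier in electronic energy above the separated molecules at ωB97M-V/def2-TZVP//B3LYP-D3(BJ)/def2-SVP in the gas phase of the exo para path lies 7.9 kcal/mol above that of the endo meta path.

What charges do the atoms of the new carbon-carbon bond carry? One meta structure has C9 with a charge of -0.17 e at the transition state of the endo meta path and C8 with a charge of 0.17 e. Its exo counterpart has C9 with a charge of -0.17 e at the transition state of the exo meta path and C8 with a charge of 0.17 e. One para structure has C1 with a charge of -0.13 e at the transition state of the endo para path and C8 with a charge of 0.15 e. Its exo counterpart has C1 with a charge of -0.13 e at the transition state of the exo para path and C8 with a charge of 0.14 e.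

That leaves the oxygen, the atom whose partner differs between the orientations. The meta structures show O2 with a charge of -0.52 e at the transition state of the endo meta path and O2 with a charge of -0.53 e at the transition state of the exo meta path. The para structures show O2 with a charge of -0.49 e at the transition state of the endo para path and O2 with a charge of -0.50 e at the transition state of the exo para path.

Does the charge on O2 go along with the barrier here?

Among the four paths, in every pair that differs in both, the lower barrier in electronic energy above the separated molecules at ωB97M-V/def2-TZVP//B3LYP-D3(BJ)/def2-SVP in the gas phase goes with the more negative charge on O2 at the transition state; in three further pairs the barrier differs though that charge does not.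

Now the reaction energies of the four paths. For the computed paths, in rising order of the reaction energy in electronic energy between the separate, relaxed molecules of the two sides at ωB97M-V/def2-TZVP//B3LYP-D3(BJ)/def2-SVP in the gas phase: the endo meta path, -13.3 kcal/mol, and the exo meta path, -12.5 kcal/mol, about the same; the endo para path, -11.3 kcal/mol, and the exo para path, -11.0 kcal/mol, about the same.

Does the reaction energy go along with the barrier here?

Among the four paths, in every pair that differs in both, the lower barrier in electronic energy above the separated molecules at ωB97M-V/def2-TZVP//B3LYP-D3(BJ)/def2-SVP in the gas phase goes with the lower reaction energy between the separate, relaxed molecules of the two sides; in two further pairs the barrier differs though the reaction energy does not.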